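We start at the reactant end of the path, with two separate molecules on the board and every bond as drawn. One molecule is `c1ccc([C:2]#[N+:5][S-:9])cc1`. A phenyl ring hangs on C2, C2 is triply bonded to N5, and N5 carries S9; the formal positive charge sits on N5 and the formal negative charge on S9. So this molecule offers us a chain of three atoms, C2, N5 and S9. The other molecule is `Brc1ccc([C:3]#[CH:8])cc1`. A benzene ring bearing a bromine atom sits on C3, C3 is triply bonded to C8, and C8 carries one hydrogen. So this molecule offers us a pair of atoms, C3 and C8.

The structure we are heading for is `Brc1ccc(-[c:3]2[c:2](-c3ccccc3)[n:5][s:9][cH:8]2)cc1`. As drawn, the product holds a five-membered ring. Walking round it we meet C3, C2, N5, S9 and C8, and C8 is joined back to C3. The phenyl ring stays on C2, the bromine-bearing ring stays on C3, and the hydrogen stays on C8. Two bonds form: C2-C3 and S9-C8. C2-N5 and C3-C8 are triple bonds on the left of the arrow and ring bonds on the right. As drawn, from left to right, this step is a 1,3-dipolar cycloaddition of a nitrile sulfide to an alkyne.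

Let us settle our terms at the board. Here the level is B3LYP-D3(BJ)/def2-SVP in the gas phase, energies are told in electronic energy and a barrier is measured from the complex of the two partners, save where something else is named. By bond order is meant the Wiberg bond order in the IAO basis. The path runs in one stage.

With the atoms placed and the terms agreed, we have a few open matters, and we take them one at a time. Where on the path does the transition state lie? The transition state is reached at 30% of the stretch of the path in which the bonds change. How high is the barrier? The calculation gives a barrier of 15.6 kcal/mol in electronic energy above the complex of the two partners at B3LYP-D3(BJ)/def2-SVP in the gas phase. Beside it stands a barrier of 17.3 kcal/mol in electronic energy above the complex of the two partners at ωB97M-V/def2-TZVP//B3LYP-D3(BJ)/def2-SVP in the gas phase. How far have the two forming bonds come at the transition state? Early or late is judged here by the bond orders: on average the two forming bonds have come 22% of their way at the transition state (early under 40%, late over 60%), which makes it early; the place on the way, in per cent of the stretch, is a second measure.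

Now we put our finger on the saddle point and read the distances C2-C3 and S9-C8. Once 30% of the stretch of the path in which the bonds change lies behind, the electronic energy at B3LYP-D3(BJ)/def2-SVP in the gas phase has come to 15.6 kcal/mol above the complex of the two partners; C2-C3 measures 2.41 Å (bond order 0.21), S9-C8 measures 2.48 Å (0.34).

Beyond the saddle point we stay with the same atoms, C2 and C3, S9 and C8. Once 96% of the stretch of the path in which the bonds change lies behind, the electronic energy at B3LYP-D3(BJ)/def2-SVP in the gas phase has come to 48.1 kcal/mol below the complex of the two partners; C2-C3 measures 1.51 Å (bond order 1.12), S9-C8 measures 1.87 Å (1.11).

At 96% of that stretch the path is not yet at its end: the energy there lies 18.7 kcal/mol above the minimum at the product end of the path. The computed step carries a reaction energy that comes to -66.8 kcal/mol in electronic energy between the minima at the two ends of the path at B3LYP-D3(BJ)/def2-SVP in the gas phase. B3LYP-D3(BJ)/def2-SVP puts this step's reaction energy too high: on the same geometries ωB97M-V/def2-TZVP gives -76.8 kcal/mol.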